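Two bonds have to be made in `C/[N:5]=[N+:6](\C)[N-:9]C(=O)C(F)(F)F.C[C:2](CC#N)=[CH2:7]>>C[N:5]1[N:6](C)[N:9](C(=O)C(F)(F)F)[C@:2](C)(CC#N)[CH2:7]1`: N5-C7 and N9-C2. What has to give way for them? Nothing is drawn as breaking outright, yet N5-N6 drops to a single bond and C7-C2 drops to a single bond. The plus on N6 and the minus on N9 are absent from the right side. N5 and N6 each carry a methyl group, and N9 carries a carbonyl group bearing the trifluoromethyl group. C2 carries a methyl group and an arm ending in the cyano group, and C7 is a methylene end. The drawn product holds a five-membered ring of N5, N6, N9, C2 and C7. As drawn, from left to right, this step is a 1,3-dipolar cycloaddition of an azimine to an alkene.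

What has to be known about any barrier for this step is where its structures come from. The saddle point, of endo shape, and the minima on both sides were optimised at B3LYP-D3(BJ)/def2-SVP in gas phase, and every other level named here is a single point on those geometries. How high is the barrier at the geometry's own level? What does each of the other levels give for this same saddle point? And how far does each of those numbers stand from the first?

Unless something else is named, an energy here is an electronic energy at B3LYP-D3(BJ)/def2-SVP in the gas phase, and a barrier is counted from the separated molecules. For this saddle point the calculation gives a barrier in electronic energy above the separated molecules at B3LYP-D3(BJ)/def2-SVP in the gas phase that comes to 6.8 kcal/mol. What does the next level say? The first single point brings a barrier in electronic energy above the separated molecules at B3LYP/6-31G(d)//B3LYP-D3(BJ)/def2-SVP in the gas phase that comes to 17.5 kcal/mol. A further single point yields a barrier in electronic energy above the separated molecules at M06-2X/6-311+G(d,p)//B3LYP-D3(BJ)/def2-SVP in the gas phase that comes to 13.8 kcal/mol. The last one returns a barrier in electronic energy above the separated molecules at ωB97M-V/def2-TZVP//B3LYP-D3(BJ)/def2-SVP in the gas phase that comes to 15.9 kcal/mol.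

And what of the two ends of the path, the separate molecules and the ring? The geometry's own level has a reaction energy of -46.5 kcal/mol in electronic energy between the separate, relaxed molecules of the two sides at B3LYP-D3(BJ)/def2-SVP in the gas phase. The first single point brings a reaction energy of -32.5 kcal/mol in electronic energy between the separate, relaxed molecules of the two sides at B3LYP/6-31G(d)//B3LYP-D3(BJ)/def2-SVP in the gas phase. The next yields a reaction energy of -47.6 kcal/mol in electronic energy between the separate, relaxed molecules of the two sides at M06-2X/6-311+G(d,p)//B3LYP-D3(BJ)/def2-SVP in the gas phase. The last one returns a reaction energy of -45.9 kcal/mol in electronic energy between the separate, relaxed molecules of the two sides at ωB97M-V/def2-TZVP//B3LYP-D3(BJ)/def2-SVP in the gas phase.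

That leaves the third question, the distance of each barrier from the one at the geometry's own level. Taking the levels in the same order, in electronic energy in the gas phase, the change from B3LYP-D3(BJ)/def2-SVP to B3LYP/6-31G(d)//B3LYP-D3(BJ)/def2-SVP raises the barrier, counted from the separated molecules, by 10.7 kcal/mol. For the next single point, in electronic energy in the gas phase, the change from B3LYP-D3(BJ)/def2-SVP to M06-2X/6-311+G(d,p)//B3LYP-D3(BJ)/def2-SVP raises the barrier, counted from the separated molecules, by 7.0 kcal/mol. And for the last, in electronic energy in the gas phase, the change from B3LYP-D3(BJ)/def2-SVP to ωB97M-V/def2-TZVP//B3LYP-D3(BJ)/def2-SVP raises the barrier, counted from the separated molecules, by 9.1 kcal/mol.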